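`[Pd+:3]<-1([C@H:6]([CH2:1]c2cc(cc(c2)Cl)-c2c(-c3cc(Cl)cc(Cl)c3)[nH]c(n2)O)C(=O)OC)<-[P:5](c2ccccc2)(c2ccccc2)CCC[P:4]1(c1ccccc1)c1ccccc1`

Both phosphorus atoms stay on Pd3. Pd3 stays bonded to C6 as well. The ester stays on C6, and the aryl ring stays on C1. Here is the step: `[Pd+:3]<-1([C@H:6]([CH2:1]c2cc(cc(c2)Cl)-c2c(-c3cc(Cl)cc(Cl)c3)[nH]c(n2)O)C(=O)OC)<-[P:5](c2ccccc2)(c2ccccc2)CCC[P:4]1(c1ccccc1)c1ccccc1>>[PdH+:3]<-1<-2(<-[P:4](c3ccccc3)(c3ccccc3)CCC[P:5]1(c1ccccc1)c1ccccc1)<-[CH:6](=[CH:1]2c1cc(Cl)cc(-c2nc([nH]c2-c2cc(Cl)cc(Cl)c2)O)c1)C(=O)OC`

The step is a beta-hydride elimination at cationic palladium. I read the metal first. At the start Pd3 holds bis(diphenylphosphino)propane. Behind both geometries and energies stands the neural network potential OrbMol v2. By the drawing, Pd3-H1 forms, and C1-H1 breaks; C1 joins Pd3 as part of the bound alkene. Though it is not drawn, at the start H1 and C1 are already held by Pd3, an agostic contact. This is a single step of the cycle, from a complex taken as formed.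

The forecaster saw the drawing, the kind of step and a note on the starting form, and no number. It reasoned that the hard work of bringing C1-H1 to the metal was already done, leaving a short slide of H1 onto Pd3 at an electron-poor cation, which should cost little. The new hydride would lie opposite P4, a strong donor, and that pushed the finish uphill, while the aryl ring and the ester lying along the new alkene pulled the other way. The alkene was judged a weak donor, the ester was taken to strengthen the starting bond from C6 to palladium, and the chlorinated ring was thought to add a little to the barrier. It placed the end somewhat above the start and the barrier just above that, with a late saddle point. There it pictured Pd3-H1 as almost a full bond and C1-H1 about halfway to broken.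

Now I check all this, energies first. OrbMol v2 imitates ωB97M-V/def2-TZVPD, and a small network taught at that level on like steps corrected its electronic energies. The system is a singly charged cation, computed without a counterion. Gas-phase electronic energy is meant, counted from the first minimum. The path crosses a saddle point 5.4 kcal/mol above the start. One initial conformer underlies the barrier. The guess of 5.5 kcal/mol for the barrier ended up 0.1 kcal/mol too high. The end lies 3.0 kcal/mol above the start. The forecast of 3.5 kcal/mol for end minus start turned out 0.5 kcal/mol too high. One barrier of the step, forward or back, is near the error of the method. Electronic energies hold no zero-point energy, while a hydrogen moves in this step.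

I follow H1 next. C1-H1 is 1.17 Å at the outset and 1.70 Å at the top. On C1-H1 at the saddle the forecaster offered 1.52 Å, which is 0.18 Å too short. Pd3-H1 is 1.59 Å at the top and 1.56 Å at the finish. For Pd3-H1 at the transition state the guess stood at 1.63 Å, 0.04 Å too long.

Then I watch the carbons. At the outset Pd3-C1 is 2.33 Å, at the top 2.26 Å. Pd3-C6 is 2.06 Å at the outset, 2.16 Å at the top and 2.29 Å at the finish, and at the outset C6-C1 is 1.50 Å, at the top 1.41 Å, at the finish 1.37 Å. The bound alkene ends with its two groups on opposite sides of the double bond.

Last come the phosphorus atoms. At the outset Pd3-P4 is 2.25 Å, at the top 2.34 Å, at the finish 2.38 Å, and Pd3-P5 stands at 2.28 Å at the top, against 2.33 Å at the outset and 2.25 Å at the finish. The angle C6-Pd3-P4 reads 97° at the top, against 98° at the outset and 92° at the finish. At the start C6 stands across Pd3 from P5, at the end the former H1 from P4; rearranged forms were left out.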